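What happens to the atoms in this step, and which bonds change?

Start with the groups around the reacting atoms, as the drawing has them: `COC(=O)[CH2:2][C:5](C)(C)[N+:1](C)(C)[O-:8]>>COC(=O)[CH:2]=[C:5](C)C.C[N:1](C)[OH:8]`. The step drawn here, read from left to right, is a Cope elimination. The reactant is an amine oxide. N1 carries a formal positive charge and holds two methyl groups, O8 with its formal negative charge, and C5. Besides N1, C5 holds two methyl groups and C2. C2 is a methylene carbon: it holds H2, a second hydrogen and the carbonyl carbon of a methyl ester group. Now the changes. The H2-C2 bond breaks and H2 passes to O8, where the H2-O8 bond forms. The C5-N1 bond breaks as well, and C2-C5 rises to a double bond. Two molecules come out of the one. One, `COC(=O)[CH:2]=[C:5](C)C`, is an unsaturated methyl ester whose double bond joins C2, bearing the ester group and one hydrogen, to C5, bearing two methyl groups. The other, `C[N:1](C)[OH:8]`, is a hydroxylamine: N1 holds two methyl groups and O8, O8 holds the former H2, and neither N1 nor O8 carries a formal charge.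

Every barrier is taken from the reactant at its lowest located minimum; the barriers told here are electronic energies, all at B3LYP-D3(BJ)/def2-SVP; every structure stays as optimised in the gas phase; a solvent model changes the energy alone. This step's barrier stands at 10.1 kcal/mol in the gas phase and at 13.6 kcal/mol in a conductor-like polarizable continuum model of acetonitrile, and the shift is +3.5 kcal/mol. In the class as counted, 86 steps, a median shift of +4.5 kcal/mol is found, and a span of +2.5 kcal/mol to +5.6 kcal/mol for eight of ten; this step is not one of the counted; it lies within that span. When a further step of the class is taken up, add 4.5 kcal/mol to its barrier in the gas phase to estimate the one in the conductor-like model of acetonitrile; the margin that goes with the estimate is 2.0 kcal/mol, the span's greatest distance from the median; the margin tells how well the one medium's barrier can stand in for the other's, nothing on the continuum model's accuracy. For the step at hand, 10.1 kcal/mol plus 4.5 kcal/mol gives 14.6 kcal/mol; the calculation in the conductor-like model of acetonitrile gives 13.6 kcal/mol, and that leaves 1.0 kcal/mol, inside the margin; with nothing added the gap would be 3.5 kcal/mol.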